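`C[CH:5]=[N+:7]=[N-:1].CC/[CH:6]=[CH:9]/C=O`

Two bonds have to be made: C5-C9 forms between the two carbon atoms, and N1-C6 forms between the terminal nitrogen and the other alkene carbon. No bond of the drawn structures breaks. The partners are `C[CH:5]=[N+:7]=[N-:1]`, in which C5 carries a methyl group and is joined through N7 to N1, and `CC/[CH:6]=[CH:9]/C=O`, in which C6 bears an ethyl group and C9 the aldehyde group. In the product `CC[C@H:6]1[N:1]=[N:7][C@@H:5](C)[C@@H:9]1C=O` the C9-C6 bond drops to a single bond, and the C5-N7 bond drops to a single bond as well. The whole change reads `C[CH:5]=[N+:7]=[N-:1].CC/[CH:6]=[CH:9]/C=O>>CC[C@H:6]1[N:1]=[N:7][C@@H:5](C)[C@@H:9]1C=O`. At the saddle point the reacting atoms C5, N7, N1, C6 and C9 form a ring of five atoms, and the aldehyde carbonyl group is s-trans to the reacting C9-C6 double bond. The saddle point and the minima on both sides were optimised at B3LYP-D3(BJ)/def2-SVP in the gas phase; every other level enters as a single point on those structures.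

How high is the barrier of this step, and by how much does the number differ when another level evaluates the same structures? A convention is needed before any energy: unless something else is named, an energy here is an electronic energy at B3LYP-D3(BJ)/def2-SVP in the gas phase, and a barrier is counted from the separated molecules.

The shifts come before the barriers, beginning with the two levels that keep the name of the geometry's own method and change the basis set. In the calculation, set against B3LYP-D3(BJ)/def2-SVP, B3LYP-D3(BJ)/6-31G(d)//B3LYP-D3(BJ)/def2-SVP lowers the barrier, counted from the separated molecules, by 1.7 kcal/mol, both in electronic energy in the gas phase. With the other of these basis sets, set against B3LYP-D3(BJ)/def2-SVP, B3LYP-D3(BJ)/def2-TZVP//B3LYP-D3(BJ)/def2-SVP raises the barrier, counted from the separated molecules, by 2.3 kcal/mol, both in electronic energy in the gas phase. Next stands a differently named method, and set against B3LYP-D3(BJ)/def2-SVP, M06-2X/6-311+G(d,p)//B3LYP-D3(BJ)/def2-SVP raises the barrier, counted from the separated molecules, by 2.1 kcal/mol, both in electronic energy in the gas phase. The remaining pair shares one method name in two basis sets. For the one, set against B3LYP-D3(BJ)/def2-SVP, ωB97X-D/6-311+G(d,p)//B3LYP-D3(BJ)/def2-SVP raises the barrier, counted from the separated molecules, by 3.2 kcal/mol, both in electronic energy in the gas phase. For the other, set against B3LYP-D3(BJ)/def2-SVP, ωB97X-D/def2-SVP//B3LYP-D3(BJ)/def2-SVP raises the barrier, counted from the separated molecules, by 2.9 kcal/mol, both in electronic energy in the gas phase.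

What are the barriers themselves? Taken in the same sequence of levels, with the saddle point and the minima on both sides kept as optimised at B3LYP-D3(BJ)/def2-SVP, the barrier in electronic energy above the separated molecules in the gas phase comes to 8.1 kcal/mol at B3LYP-D3(BJ)/def2-SVP, 6.5 kcal/mol at B3LYP-D3(BJ)/6-31G(d), 10.4 kcal/mol at B3LYP-D3(BJ)/def2-TZVP, 10.3 kcal/mol at M06-2X/6-311+G(d,p), 11.3 kcal/mol at ωB97X-D/6-311+G(d,p) and 11.0 kcal/mol at ωB97X-D/def2-SVP.

What does each level give for the energy of the ring-closed product against the two starting molecules? The geometry's own level yields a reaction energy of -32.2 kcal/mol in electronic energy between the separate, relaxed molecules of the two sides at B3LYP-D3(BJ)/def2-SVP in the gas phase. The two basis-set variants yield a reaction energy of -35.8 kcal/mol in electronic energy between the separate, relaxed molecules of the two sides at B3LYP-D3(BJ)/6-31G(d)//B3LYP-D3(BJ)/def2-SVP in the gas phase and a reaction energy of -28.2 kcal/mol in electronic energy between the separate, relaxed molecules of the two sides at B3LYP-D3(BJ)/def2-TZVP//B3LYP-D3(BJ)/def2-SVP in the gas phase. The next single point returns a reaction energy of -38.0 kcal/mol in electronic energy between the separate, relaxed molecules of the two sides at M06-2X/6-311+G(d,p)//B3LYP-D3(BJ)/def2-SVP in the gas phase. The closing pair returns a reaction energy of -38.7 kcal/mol in electronic energy between the separate, relaxed molecules of the two sides at ωB97X-D/6-311+G(d,p)//B3LYP-D3(BJ)/def2-SVP in the gas phase and a reaction energy of -39.8 kcal/mol in electronic energy between the separate, relaxed molecules of the two sides at ωB97X-D/def2-SVP//B3LYP-D3(BJ)/def2-SVP in the gas phase.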